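Two bonds have to be made in `[CH:2]#[N+:6][S-:3].CC[C:9](C=O)=[CH2:1]>>CC[C@@:9]1(C=O)[S:3][N:6]=[CH:2][CH2:1]1`: C2-C1 and S3-C9. Does anything have to break outright? No: the drawn structures show two bonds that stay in place and give up order, C2-N6 and C1-C9. C2-N6 is a triple bond on the left and a double bond on the right, and C1-C9 drops to a single bond.

Now look at the first partner, `[CH:2]#[N+:6][S-:3]`. You have a chain of three heavy atoms: C2 carries one hydrogen and is triply bonded to N6, N6 carries a formal plus charge, and S3 at the other end carries a formal minus charge. Its partner, `[CH2:1]=[C:9](C=O)CC`, is an alkene with two different ends: C1 is a methylene end, and C9 bears an ethyl group and a formyl group.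

Which end meets which? Read it off the product, `CC[C@:9]1(C=O)[CH2:1][CH:2]=[N:6][S:3]1`: the carbon end of the chain, C2, is bonded to C1, and the sulfur end, S3, is bonded to C9. How many atoms does the new ring have? Count round it, C9, S3, N6, C2, C1, and you get five. What is left of the formal charges? Nothing: N6 and S3 are drawn neutral in the product. C2 keeps its hydrogen. C9 now holds four different substituents, the ethyl group, the formyl group, S3 and C1, so it is a stereocentre, and the product is drawn as one of its two mirror forms. The formyl group is drawn unchanged on both sides.

No structure was relaxed in a solvent: each number there rests on single points at the gas-phase geometries and is set against the gas phase; energies are electronic, at B3LYP-D3(BJ)/def2-SVP, the barrier counted from the complex of the two partners; 0.5 kcal/mol or less counts as about the same. For this ring closure the calculation finds a barrier of 6.7 kcal/mol in the gas phase. In acetonitrile the conductor-like model lowers the barrier by 0.6 kcal/mol and SMD lowers it by 0.7 kcal/mol. In toluene the conductor-like model lowers the barrier by 0.3 kcal/mol and SMD lowers it by 0.3 kcal/mol: both count as about the same as in the gas phase. Between the two solvents in the conductor-like model the barrier differs by 0.3 kcal/mol, which counts as about the same. The charges are IAO charges. The labelled atoms are C2, N6 and S3 of the chain, with C1 the methylene end and C9 the substituted end of the alkene: C2-C1 and S3-C9 form, C2-N6 goes from a triple to a double bond, and C1-C9 drops to a single bond. At the transition state the labelled atoms bear about as much charge, signs aside, as at the reactant end of the path. Of every 100 steps computed alike whose labelled atoms bear about as much charge, signs aside, at the transition state, acetonitrile in the conductor-like model lowers the barrier in 47, leaves it about the same in 35 and raises it in 18: this step is one of the 47 with the lower barrier; in SMD acetonitrile lowers this step's barrier.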